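Take a look at the two molecules on the board, `COC(=O)[CH:9]=[N+:8]=[N-:3]` and `C[C:7]#[C:5]C1CCC1`. What sits on the atoms that will react? In the diazo ester, C9 carries the ester group and one hydrogen. It is joined to N8, which is joined in turn to the end nitrogen N3. In the other molecule, the triple bond runs between C5 and C7. C7 carries a methyl group, and C5 carries a cyclobutyl ring, a ring of four carbons. So the two ends of the triple bond bear different groups, and each end of the diazo unit can meet either of them.

How many ways can the two molecules join? Two. On path 2 you get `COC(=O)[CH:9]=[N+:8]=[N-:3].C[C:7]#[C:5]C1CCC1>>COC(=O)[C@@H:9]1[N:8]=[N:3][C:7](C)=[C:5]1C1CCC1`: C9-C5 forms and N3-C7 forms. The cyclobutyl ring stands on the ring carbon next to C9, and the methyl group on the carbon next to N3. On path 1 you get `COC(=O)[CH:9]=[N+:8]=[N-:3].C[C:7]#[C:5]C1CCC1>>COC(=O)[C@@H:9]1[N:8]=[N:3][C:5](C2CCC2)=[C:7]1C`: C9-C7 forms and N3-C5 forms. Now the methyl group stands next to C9 and the cyclobutyl ring next to N3. Either way the product holds a ring of five atoms: C9, N8, N3 and the two alkyne carbons. C9-N8 drops to a single bond, and the triple bond between C5 and C7 becomes a double bond.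

So what is open? How high is the barrier on each path? How far apart do the two barriers stand? And in what can you tell the two transition states apart?

Follow each path to its saddle point. On path 2, the reacting atoms C9, N8, N3, C7 and C5 form a ring of five atoms at the transition state. The carbonyl group on C9 stands s-trans, with its oxygen on the side of its bond to C9 away from the double bond C9-N8. Path 1 has the same shape: a ring of five atoms from C9, N8, N3, C5 and C7, and again s-trans.

Now the energies. The level is ωB97M-V/def2-TZVP//B3LYP-D3(BJ)/def2-SVP in the gas phase, the energies are given in electronic energy and a barrier is counted from the separated molecules, unless something else is named. How high do the two paths go? The barrier in electronic energy above the separated molecules at ωB97M-V/def2-TZVP//B3LYP-D3(BJ)/def2-SVP in the gas phase on path 1, 20.8 kcal/mol, and that on path 2, 20.0 kcal/mol, are about the same. Put as a gap, the barrier in electronic energy above the separated molecules at ωB97M-V/def2-TZVP//B3LYP-D3(BJ)/def2-SVP in the gas phase of path 2 and that of path 1 lie 0.8 kcal/mol apart, which counts as about the same. What verdict does that allow? In this calculation, path 2 and path 1 lie too close to name a winner.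

Turn next to the transition states themselves. One convention for what comes next: by bond order is meant the Wiberg bond order in the IAO basis, by charge the IAO charge, at B3LYP-D3(BJ)/def2-SVP. Where on the path do they stand? The transition state is early in both paths. How far have the forming bonds come, how evenly, and what of the charges at the two ends of the diazo unit? The two paths are about the same in the mean share of their change in bond order that the two forming bonds have made, the charge on C9, the charge on N3 and the synchronicity, all at the transition state.

Give your attention now to the two alkyne carbons, whose roles swap between the paths. On path 1, where C7 meets C9 and C5 meets N3, the calculation has -0.06 e on C7 at the transition state of path 1 and -0.07 e on C5. On path 2, where C5 meets C9 and C7 meets N3, the optimised structure carries -0.07 e on C5 at the transition state of path 2 and -0.07 e on C7.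

And what of the two products, `COC(=O)[C@@H]1N=NC(C2CCC2)=C1C` and `COC(=O)[C@@H]1N=NC(C)=C1C1CCC1`, with their groups in swapped places? The reaction energy in electronic energy between the separate, relaxed molecules of the two sides at ωB97M-V/def2-TZVP//B3LYP-D3(BJ)/def2-SVP in the gas phase on path 1, -48.9 kcal/mol, and that on path 2, -48.6 kcal/mol, are about the same. Read one last pair of barriers beside the pair you have already seen: the barrier in electronic energy above the separated molecules at B3LYP-D3(BJ)/def2-SVP in the gas phase on path 1, 16.6 kcal/mol, is higher than that on path 2, 15.5 kcal/mol.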